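The step is drawn here: `[Rh+2:5]<-1<-2<-3<-4(<-[cH]5[cH-]1[cH]4[cH]2[cH]53)(<-[n:2]1c(/C=C/c2ccco2)cc(-c2ccco2)cc1-c1[cH:4]ccs1)[O:3]C(=[O:1])C>>[Rh+2:5]<-1<-2<-3<-4<-5(<-[O:3]=C(C)[OH:1])([c:4]6c(-c7[n:2]5c(/C=C/c5ccco5)cc(-c5ccco5)c7)scc6)<-[cH]5[cH]1[cH]4[cH-]2[cH]53`. At the far end of the ligand a furan ring carries an ethenyl link to a pyridine ring. That pyridine bears a second furan ring opposite its nitrogen N2 and a thiophene ring on the other side of N2. Carbon C4 of the thiophene stands next to the ring carbon joined to the pyridine and carries H4, and N2 leads on to the metal. O3 is the acetate atom on the metal, and O1 is the carbonyl oxygen of that acetate. At the start Rh5 bears cyclopentadienyl and acetate. The drawing shows a metalation of an aromatic carbon by rhodium, with the proton passed to a bound carboxylate. In the drawing Rh5-C4 and H4-O1 form while C4-H4 breaks. At the start C4 touches Rh5, although the drawing gives no bond. OrbMol v2 (a neural network potential) yielded the energies and coordinates. The complex is a cation with one charge, treated without a counterion. The start is the form with one carboxylate arm free, and the cost of getting there from the chelate is not counted.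

The forecaster, given a note on the starting form, the drawing and the kind of step but no number, judged the cationic half-sandwich rhodium quite electrophilic under its bare ring. The forecaster reasoned that the pyridine anchored the ligand and already held C4-H4 against the metal, while the free carbonyl O1 lay well placed to reach H4 through a six-membered arrangement. No acetate arm had to let go and no ring had to turn, so the forecaster looked for a small barrier, spent mainly on stretching C4-H4 as O1 took the proton. It took the end to be mildly downhill, weighing a strong bond from metal to aryl carbon in a five-membered ring, and the relief of the strained side-on contact, against the cost of trading a basic carboxylate for neutral acetic acid held through O3. At the transition state it pictured the bond from metal to carbon nearly formed and the proton roughly shared but still nearer carbon, in a concerted and slightly early transfer.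

OrbMol v2 approximates ωB97M-V/def2-TZVPD; a small network taught at that level on like steps corrected the electronic energies. The electronic energies include no zero-point energy, while a hydrogen moves in this step. Barriers count from the starting form, as gas-phase electronic energy. The calculation gives a barrier that comes to 5.5 kcal/mol. The barrier is that of a single starting conformer. The guess for the barrier, 8.0 kcal/mol, lay 2.5 kcal/mol too high. The end lies 13.2 kcal/mol below the start, which leaves 18.7 kcal/mol for the reverse step. The guess for the end minus the start, -6.0 kcal/mol, lay 7.2 kcal/mol too high.

In the starting form Rh5-C4 is 2.48 Å, at the top of the barrier 2.19 Å, in the final form 2.02 Å. For Rh5-C4 in the transition structure the forecast came to 2.20 Å, 0.01 Å too long. In the starting form C4-H4 is 1.08 Å, at the top of the barrier 1.28 Å. For C4-H4 in the transition structure the guess came to 1.36 Å, 0.08 Å too long. H4-O1 goes from 1.37 Å at the top of the barrier to 0.98 Å in the final form. The angle C4-H4-O1 measures 171° at the top of the barrier. At the top of the barrier Rh5-O3 reads 2.07 Å; it is 2.03 Å in the starting form and 2.14 Å in the final form. At the top of the barrier the angle O3-Rh5-C4 comes to 99°. The angle N2-Rh5-C4 is 79° at the top of the barrier and 79° in the final form.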